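`CCOC(=O)[C:8]#[N+:5][O-:4].Fc1ccc([CH:7]=[O:2])cc1`

Good morning, everyone. Take your pen and look at the two partners as they are drawn. In one partner, C8 carries the ester group and has a triple bond to N5. N5 bears a formal plus charge, and O4, bonded to N5, bears a formal minus charge. In the other partner, C7 carries one hydrogen and a benzene ring with a fluorine para to C7, and C7 has a double bond to O2. You can write the whole change down like this: `CCOC(=O)[C:8]#[N+:5][O-:4].Fc1ccc([CH:7]=[O:2])cc1>>CCOC(=O)[C:8]1=[N:5][O:4][C@@H:7](c2ccc(F)cc2)[O:2]1`. As drawn, from left to right, this step is a 1,3-dipolar cycloaddition of a nitrile oxide to a carbonyl group.

Now read off what has to happen. Two bonds form: C8-O2 and O4-C7. The right-hand side of your drawing has a ring of five atoms: C8, N5, O4, C7 and O2. C8-N5 is drawn triple on the left and double on the right. O2-C7 is drawn double on the left and single on the right. The ester group stays on C8, the fluorinated ring stays on C7, and the formal charges on N5 and O4 are gone from the drawing.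

Before we walk the path, you need the conventions for the numbers. What follows is electronic energy at B3LYP-D3(BJ)/def2-SVP in the gas phase, with each barrier counted from the complex of the two partners, wherever nothing else is named. The bond orders are of Wiberg's kind, in the IAO basis.

Three things stay open for you: where the transition state lies, how high it stands, and how far the forming bonds have changed when the path reaches it. We take them in turn, walking along the path.

Keep your eye on C8-O2 and O4-C7: at 24% of the stretch of the path in which the bonds change, the electronic energy at B3LYP-D3(BJ)/def2-SVP in the gas phase is 16.0 kcal/mol above the complex of the two partners, with C8-O2 at 2.05 Å (bond order 0.19), O4-C7 at 2.40 Å (0.14).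

Where does the transition state lie? 37% of the stretch of the path in which the bonds change lies before the transition state.

How high is it? The calculation gives a barrier of 18.0 kcal/mol in electronic energy above the complex of the two partners at B3LYP-D3(BJ)/def2-SVP in the gas phase. Beside it stands a barrier of 19.3 kcal/mol in electronic energy above the complex of the two partners at ωB97M-V/def2-TZVP//B3LYP-D3(BJ)/def2-SVP in the gas phase.

How far have the forming bonds changed at that saddle point? The two forming bonds have made 30% of their change in bond order at the transition state, on average: by that measure (under 40% early, over 60% late) it is early; where it lies on the way, in per cent of the stretch, is another measure. The path has a single stage.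

Look again at C8-O2 and O4-C7: at 76% of the stretch of the path in which the bonds change, the electronic energy at B3LYP-D3(BJ)/def2-SVP in the gas phase is 0.6 kcal/mol below the complex of the two partners, with C8-O2 at 1.43 Å (bond order 0.92), O4-C7 at 1.91 Å (0.58).

From the point at 76% of that stretch the energy has 17.8 kcal/mol yet to fall to the minimum at the product end of the path. The whole step has a reaction energy that comes to -18.4 kcal/mol in electronic energy between the minima at the two ends of the path at B3LYP-D3(BJ)/def2-SVP in the gas phase. On the same geometries the more reliable ωB97M-V/def2-TZVP gives this step a reaction energy of -29.3 kcal/mol.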